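`C/[N+:4]([CH2-:3])=[CH:6]/[C:7](C)=O.CC(=O)[C:8]#[CH:2]`

Study notes, one step, structures before anything else. On the left-hand partner, C6 carries one hydrogen and an acetyl group, attached through C7, and C6 is double-bonded to N4. N4 holds the formal positive charge and a methyl group. Its remaining neighbour is C3, a methylene end with the formal negative charge. The atoms C3, N4 and C6 are the reacting part of this partner: an acetyl group stands next to one end, on C6, and C3 carries two hydrogens and no further group. On the other partner, C8 carries an acetyl group and is triple-bonded to C2, the terminal carbon with one hydrogen. Each partner brings one acetyl group, and in each case it stands on a reacting carbon. The whole step as drawn: `C/[N+:4]([CH2-:3])=[CH:6]/[C:7](C)=O.CC(=O)[C:8]#[CH:2]>>CC(=O)[C:8]1=[CH:2][C@@H:6]([C:7](C)=O)[N:4](C)[CH2:3]1`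

As drawn, from left to right, this step is a 1,3-dipolar cycloaddition of an azomethine ylide to an alkyne.

Two bonds form, C6-C2 and C3-C8. C6 pairs with C2, the carbon with the hydrogen, and C3 pairs with C8, the carbon with the acetyl group. In the product as drawn, C2 stands between C8 and C6, and each of those two keeps its acetyl group. The product holds a five-membered ring. The formal charges on N4 and C3 are gone there, and N4 keeps its methyl group. C2-C8 is drawn triple on the left and double on the right, and N4-C6 double on the left and single on the right.

From here on, energies are given in electronic energy at B3LYP-D3(BJ)/def2-SVP in the gas phase and a barrier is counted from the complex of the two partners, unless something else is named. Likewise, by bond order is meant the Wiberg bond order in the IAO basis.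

Where does the transition state lie? The transition state lies at 26% of the stretch of the path in which the bonds change. The atoms to watch are C6 with C2, and C3 with C8. The point at 26% of the stretch of the path in which the bonds change has an electronic energy at B3LYP-D3(BJ)/def2-SVP in the gas phase of 5.6 kcal/mol above the complex of the two partners, with 2.23 Å for C6-C2 (bond order 0.31), 2.53 Å for C3-C8 (0.18).

How high is the barrier? The computed climb comes out as a 5.6 kcal/mol barrier at B3LYP-D3(BJ)/def2-SVP in the gas phase, in electronic energy, above the complex of the two partners. Right beside it stands a 6.7 kcal/mol barrier at ωB97M-V/def2-TZVP//B3LYP-D3(BJ)/def2-SVP in the gas phase, in electronic energy, above the complex of the two partners.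

Is the transition state early or late? Judged by how far the bond changes have come at the transition state, 23% on average (under 40% early, over 60% late), the transition state is early; the per cent of the stretch says where it lies on the way, which is another measure. Along the path the bonds change in one stage.

How do C6-C2 and C3-C8 look further along the stretch? The point at 75% of the stretch of the path in which the bonds change has an electronic energy at B3LYP-D3(BJ)/def2-SVP in the gas phase of 33.1 kcal/mol below the complex of the two partners, with 1.59 Å for C6-C2 (bond order 0.92), 1.76 Å for C3-C8 (0.83).

At 75% of that stretch the path is not yet at its end: the energy there lies 27.8 kcal/mol above the minimum at the product end of the path. The calculation gives a -60.9 kcal/mol reaction energy at B3LYP-D3(BJ)/def2-SVP in the gas phase, in electronic energy, between the minima at the two ends of the path.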